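Seeing `CC[N+:7](=[CH2:1])[O-:9].C[C:8](C)=[CH2:5]>>CC[N:7]1[CH2:1][CH2:5][C:8](C)(C)[O:9]1`, the forecaster thought of one concerted step in which the two new bonds would form unevenly. The step drawn here, read from left to right, is a 1,3-dipolar cycloaddition of a nitrone to an alkene. Partner A is `[CH2:1]=[N+:7]([O-:9])CC`, which bears C1, N7 and O9, and partner B is `[CH2:5]=[C:8](C)C`, which bears C5 and C8.

What can be read off the drawing before anything is computed? C1 is doubly bonded to N7, and N7 carries O9 and an ethyl group. C8 carries two methyl groups, while C5 is a methylene end. C1-C5 forms and O9-C8 forms, so a ring of five atoms closes through N7, C1, C5, C8 and O9. C1-N7 drops to a single bond, and C5-C8 drops to a single bond. The drawing stops there. What has to be known next? The lengths of the new bonds at the saddle point, the place of that point along the path, and its height.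

Take the lengths. The forecaster reasoned that the unsubstituted end C5 should be the natural point of attack for C1. It reasoned that oxygen bonding to the substituted C8 would be slower to develop. C1-C5 should then be a typical partly formed carbon-carbon bond, and O9-C8 should be noticeably longer.

What about the height? The forecaster judged that neither partner was strongly activated. It expected the two methyl groups on C8 to add a little to the barrier.

And the place along the path? The forecaster concluded that a strongly exothermic step with bonds still long against their final values would have an early transition state.

Before any length can mean anything, the shape of the path has to be settled. The path runs in one stage, with a single imaginary frequency of 406i cm-1.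

So there is one saddle point to measure, and the new carbon-carbon contact is the place to start. The optimised structure has a C1-C5 distance of 2.17 Å at the transition state. The forecast of 2.20 Å for C1-C5 is 0.03 Å longer than the calculated value and counts as a hit. The contact between oxygen and carbon comes next, with an O9-C8 distance of 2.20 Å. The forecast of 2.50 Å for O9-C8 is 0.30 Å longer than the calculated value. Measured against what? The finished ring supplies the yardstick, and the path closes with a C1-C5 distance of 1.54 Å at the product end of the path and an O9-C8 distance of 1.46 Å.

What motion carries the system across the saddle point? Of the stretching of the two forming bonds in the imaginary mode, C1-C5 makes up 68%.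

Distances alone leave the place along the path open, and a sceptic would ask for a second measure. Here that measure needs a definition: by bond order is meant the Wiberg bond order in the IAO basis, by charge the IAO charge, at B3LYP-D3(BJ)/def2-SVP. The new bonds stand at C1-C5 with a bond order of 0.39 at the transition state and O9-C8 with a bond order of 0.29. Among the bonds already present in the partners, the saddle point has C1-N7 with a bond order of 1.38, C5-C8 with a bond order of 1.51 and N7-O9 with a bond order of 1.21. How far is that on the road to the ring? C1-C5 has covered 40% of the way to its product bond order, and O9-C8 has covered 32% of the way to its product bond order. The two forming bonds have made 36% of their change in bond order on average. The blind forecast that the transition state would be early holds: this is an early transition state.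

Does charge cross between the partners on the way to this point? Partner B has given up 0.03 e of charge at the transition state, and partner A has taken up 0.03 e of charge at the transition state.

Which atoms carry it can be asked one at a time, each at both ends of the question. The path opens with C1 with a charge of -0.27 e at the reactant end of the path, and the saddle point has C1 with a charge of -0.18 e at the transition state. For the oxygen, the path opens with O9 with a charge of -0.52 e at the reactant end of the path, and the saddle point has O9 with a charge of -0.47 e at the transition state. At the methylene end of partner B, the path opens with C5 with a charge of -0.34 e at the reactant end of the path, and the saddle point has C5 with a charge of -0.33 e at the transition state. At the carbon bearing the methyl groups, the path opens with C8 with a charge of 0.06 e at the reactant end of the path, and the saddle point has C8 with a charge of 0.09 e at the transition state.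

Which pairing of frontier orbitals lies closest in energy? The gap from the HOMO of partner B to the LUMO of partner A at B3LYP-D3(BJ)/def2-SVP, 6.1 eV, is smaller than the gap from the HOMO of partner A to the LUMO of partner B at B3LYP-D3(BJ)/def2-SVP, 6.5 eV.

The height remains, and that question needs a convention for energies. Here what follows is electronic energy at ωB97M-V/def2-TZVP on geometries from B3LYP-D3(BJ)/def2-SVP in the gas phase, with each barrier counted from the separated molecules, wherever nothing else is named. Across the whole step the calculation arrives at a reaction energy that comes to -36.8 kcal/mol between the separate, relaxed molecules of the two sides, in electronic energy at ωB97M-V/def2-TZVP//B3LYP-D3(BJ)/def2-SVP in the gas phase.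

What does a surrounding medium do to the climb? The barrier, counted from the separated molecules, rises by 1.4 kcal/mol on the way from the gas phase into the SMD (solvation model based on density) continuum model of toluene, at B3LYP-D3(BJ)/def2-SVP, in electronic energy. A second medium answers as well: the barrier, counted from the separated molecules, rises by 2.2 kcal/mol on the way from the gas phase into the SMD (solvation model based on density) continuum model of acetonitrile, at B3LYP-D3(BJ)/def2-SVP, in electronic energy.

How much does the answer depend on the method chosen? The barrier in electronic energy above the separated molecules in the gas phase, always with the saddle point and the minima on both sides as optimised at B3LYP-D3(BJ)/def2-SVP, comes to 8.4 kcal/mol at B3LYP-D3(BJ)/def2-SVP, 13.4 kcal/mol at ωB97X-D/6-311+G(d,p), 10.9 kcal/mol at ωB97X-D/def2-SVP, 15.3 kcal/mol at ωB97X-D/def2-TZVP and 13.7 kcal/mol at ωB97M-V/def2-TZVP. The blind forecast of 14.0 kcal/mol for the barrier in electronic energy above the separated molecules at ωB97M-V/def2-TZVP//B3LYP-D3(BJ)/def2-SVP in the gas phase lies 0.3 kcal/mol over the calculated value and counts as a hit.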